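Start with what you can read off the drawing: `CC[C:9](C)=[N+:4]=[N-:6].FC(F)(F)OC[C:1]#[CH:8]>>CC[C@:9]1(C)[N:4]=[N:6][CH:8]=[C:1]1COC(F)(F)F`. What sits on the reacting atoms? C9 carries a methyl and an ethyl group, and N6 is the end nitrogen of the diazo unit. C8 carries a hydrogen, and C1 carries a methylene. The bonds C9-C1 and N6-C8 form. The product holds a ring of five atoms.

In the methoxymethyl member the alkyne is `[CH:8]#[C:1]CCOC`, and the diazo compound stays as it was. Where does the change sit? You find it beyond the methylene on C1, further off from the reacting atoms. In the trifluoromethoxy member, one methylene joins C1 to an oxygen carrying the trifluoromethyl group. In the methoxymethyl member, two methylenes join C1 to an oxygen carrying a methyl group.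

What would you expect from the structures alone? The forecaster reasoned that the filled orbital of the diazo compound would overlap the empty orbital of the alkyne. It reasoned that a group pulling electrons near the triple bond should lower that empty orbital and the barrier with it. The forecaster judged that the oxygen of the methoxymethyl member would pull only weakly across its two methylenes. The shorter tether and the fluorinated oxygen of the trifluoromethoxy member should pull harder. The forecaster expected that member to have the lower barrier. The forecaster guessed a size for the gap from a pull that would travel inductively through one methylene.

For the numbers, note that the level is ωB97M-V/def2-TZVP//B3LYP-D3(BJ)/def2-SVP in the gas phase, the energies are given in electronic energy and a barrier is counted from the separated molecules, unless something else is named. As to the ordering of the two members, the blind forecast that the trifluoromethoxy member would have the lower barrier holds: the barrier in electronic energy above the separated molecules at ωB97M-V/def2-TZVP//B3LYP-D3(BJ)/def2-SVP in the gas phase for the methoxymethyl member, 14.3 kcal/mol, is higher than that for the trifluoromethoxy member, 9.6 kcal/mol. The size of the gap comes next: the blind forecast of 2.0 kcal/mol for the gap by which the trifluoromethoxy member would lie below the other, both barriers taken in electronic energy above the separated molecules at ωB97M-V/def2-TZVP//B3LYP-D3(BJ)/def2-SVP in the gas phase, came out 2.7 kcal/mol too small. What does the change do to the barrier? The barrier in electronic energy above the separated molecules at ωB97M-V/def2-TZVP//B3LYP-D3(BJ)/def2-SVP in the gas phase of the methoxymethyl member lies 4.7 kcal/mol above that of the trifluoromethoxy member.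

Now look at the transition states, and keep in mind that the bond orders are of Wiberg's kind, in the IAO basis, at B3LYP-D3(BJ)/def2-SVP. Ask about C9-C1, the bond at the atom carrying the changed chain, and then about N6-C8. At the transition state of the trifluoromethoxy member, C9-C1 and N6-C8 are about equally far along. Setting the pair side by side, you find that the two members are about the same in the C9-C1 distance, the N6-C8 distance, the mean share of their change in bond order that the two forming bonds have made and the synchronicity, all at the transition state. And the position along the path? the transition state is early in both members.

Where does the step end? The reaction energy in electronic energy between the separate, relaxed molecules of the two sides at ωB97M-V/def2-TZVP//B3LYP-D3(BJ)/def2-SVP in the gas phase for the methoxymethyl member, -59.6 kcal/mol, is higher than that for the trifluoromethoxy member, -62.9 kcal/mol. And at the level of the geometries? The barrier in electronic energy above the separated molecules at B3LYP-D3(BJ)/def2-SVP in the gas phase for the trifluoromethoxy member, 6.2 kcal/mol, is lower than that for the methoxymethyl member, 9.9 kcal/mol.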